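The question: what barrier does each level of theory give for the step `C[C:2]1=[C:6](c2ccoc2)[CH2:7]S[CH2:1]1>>C[c:2]1[c:6](-c2ccoc2)[cH:7]s[cH:1]1.[H][H]`?

The reactant `C[C:2]1=[C:6](c2ccoc2)[CH2:7]S[CH2:1]1` is a five-membered ring with one sulfur atom. C1 and C7 flank that sulfur, and each is a methylene carbon. C1 is bonded to C2, which bears the methyl group; C7 is bonded to C6, which bears the furan ring. C2 and C6 share the one double bond of the ring as drawn. H1 sits on C1 and H7 sits on C7. The products are `C[c:2]1[cH:1]s[cH:7][c:6]1-c1ccoc1` and `[H][H]`. Reading across the arrow, the C1-H1 bond breaks, the H7-C7 bond breaks, and H7-H1 forms as a new bond between the two hydrogens. In the ring, C7-C6 rises to a double bond, C2-C1 rises to a double bond, and C6-C2 drops to a single bond. The step drawn here, read from left to right, is a loss of dihydrogen from a five-membered ring (a 1,4-elimination across the ring).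

The saddle point and the minima on both sides were optimised at B3LYP-D3(BJ)/def2-SVP, and every other level here is a single point on those geometries. How high does the saddle point lie above the reactant? What is the energy of the step from reactant to products? And how far does the barrier shift against the geometry's own level?

Here the level is B3LYP-D3(BJ)/def2-SVP in the gas phase, energies are told in electronic energy and a barrier is measured from the reactant at its lowest located minimum, save where something else is named. The calculation gives a barrier of 59.8 kcal/mol above the reactant at its lowest located minimum, in electronic energy at B3LYP-D3(BJ)/def2-SVP in the gas phase. The step as a whole carries a reaction energy that comes to 16.2 kcal/mol between the separate, relaxed molecules of the two sides, in electronic energy at B3LYP-D3(BJ)/def2-SVP in the gas phase.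

The first single point exchanges the functional and keeps the basis set. The saddle point now carries a barrier of 59.8 kcal/mol above the reactant at its lowest located minimum, in electronic energy at PBE0-D3(BJ)/def2-SVP//B3LYP-D3(BJ)/def2-SVP in the gas phase. For the step as a whole, the calculation arrives at a reaction energy that comes to 19.8 kcal/mol between the separate, relaxed molecules of the two sides, in electronic energy at PBE0-D3(BJ)/def2-SVP//B3LYP-D3(BJ)/def2-SVP in the gas phase. Going from B3LYP-D3(BJ)/def2-SVP to PBE0-D3(BJ)/def2-SVP//B3LYP-D3(BJ)/def2-SVP, in electronic energy in the gas phase, moves the barrier, counted from the reactant at its lowest located minimum, by 0.0 kcal/mol: the two values count as about the same.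

The second single point keeps that functional and exchanges the basis set. Here the saddle point carries a barrier of 59.3 kcal/mol above the reactant at its lowest located minimum, in electronic energy at PBE0-D3(BJ)/def2-TZVP//B3LYP-D3(BJ)/def2-SVP in the gas phase. The step as a whole carries a reaction energy that comes to 17.1 kcal/mol between the separate, relaxed molecules of the two sides, in electronic energy at PBE0-D3(BJ)/def2-TZVP//B3LYP-D3(BJ)/def2-SVP in the gas phase. Going from B3LYP-D3(BJ)/def2-SVP to PBE0-D3(BJ)/def2-TZVP//B3LYP-D3(BJ)/def2-SVP, in electronic energy in the gas phase, moves the barrier, counted from the reactant at its lowest located minimum, by 0.5 kcal/mol: the two values count as about the same.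

The third single point exchanges functional and basis set at once. The saddle point then carries a barrier of 66.3 kcal/mol above the reactant at its lowest located minimum, in electronic energy at ωB97X-D/6-311+G(d,p)//B3LYP-D3(BJ)/def2-SVP in the gas phase. For the step as a whole, the calculation arrives at a reaction energy that comes to 20.3 kcal/mol between the separate, relaxed molecules of the two sides, in electronic energy at ωB97X-D/6-311+G(d,p)//B3LYP-D3(BJ)/def2-SVP in the gas phase. Going from B3LYP-D3(BJ)/def2-SVP to ωB97X-D/6-311+G(d,p)//B3LYP-D3(BJ)/def2-SVP, in electronic energy in the gas phase, raises the barrier, counted from the reactant at its lowest located minimum, by 6.5 kcal/mol.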